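What is actually drawn? The reaction as drawn is `CC(=O)/[CH:9]=[N+:7](/C)[O-:4].C/[N:2]=[CH:1]/CC(F)F>>CC(=O)[C@H:9]1[N:7](C)[O:4][N:2](C)[C@H:1]1CC(F)F`. In the first partner, C9 bears a hydrogen and a carbonyl group with a methyl group on its far side. Its neighbour N7 bears a methyl group and O4, with a formal positive charge on N7 and a formal negative charge on O4. In the second partner, N2 bears a methyl group, and C1 bears a hydrogen and a difluoroethyl chain. What has to change? C9-C1 forms and O4-N2 forms, and a five-membered ring closes in the product. C9-N7 drops to a single bond, and C1-N2 drops to a single bond.

As drawn, from left to right, this step is a 1,3-dipolar cycloaddition of a nitrone to an imine. This way round is one of two ways in which these two partners could add; calculation alone does not settle which way such partners take in an experiment.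

What exactly has been located, and with which method? The saddle point is endo, with the carbonyl group s-trans to the C9-N7 double bond and with the reacting atoms in a ring of five atoms. It was optimised at B3LYP-D3(BJ)/def2-SVP, as were the minima on both sides, and every other level named here is a single point on those geometries. So how high is this saddle point, and how much of the answer belongs to the level? A convention comes first: unless something else is named, barriers are counted from the separated molecules and given in electronic energy, in the gas phase, at B3LYP-D3(BJ)/def2-SVP. The calculation arrives at a barrier of 22.2 kcal/mol above the separated molecules, in electronic energy at B3LYP-D3(BJ)/def2-SVP in the gas phase. The two ends of the path stand apart by a reaction energy of 6.0 kcal/mol between the separate, relaxed molecules of the two sides, in electronic energy at B3LYP-D3(BJ)/def2-SVP in the gas phase.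

What happens when only the basis set is exchanged, as in B3LYP-D3(BJ)/def2-TZVP? On those geometries the step has a barrier of 29.0 kcal/mol above the separated molecules, in electronic energy at B3LYP-D3(BJ)/def2-TZVP//B3LYP-D3(BJ)/def2-SVP in the gas phase. For the two ends, the calculation yields a reaction energy of 13.2 kcal/mol between the separate, relaxed molecules of the two sides, in electronic energy at B3LYP-D3(BJ)/def2-TZVP//B3LYP-D3(BJ)/def2-SVP in the gas phase. Set against B3LYP-D3(BJ)/def2-SVP, B3LYP-D3(BJ)/def2-TZVP//B3LYP-D3(BJ)/def2-SVP raises the barrier, counted from the separated molecules, by 6.8 kcal/mol; both barriers are in electronic energy in the gas phase.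

What does PBE0-D3(BJ)/def2-SVP make of the same structures? Computed this way, the step has a barrier of 20.4 kcal/mol above the separated molecules, in electronic energy at PBE0-D3(BJ)/def2-SVP//B3LYP-D3(BJ)/def2-SVP in the gas phase. Its two ends are separated by a reaction energy of -0.4 kcal/mol between the separate, relaxed molecules of the two sides, in electronic energy at PBE0-D3(BJ)/def2-SVP//B3LYP-D3(BJ)/def2-SVP in the gas phase. Set against B3LYP-D3(BJ)/def2-SVP, PBE0-D3(BJ)/def2-SVP//B3LYP-D3(BJ)/def2-SVP lowers the barrier, counted from the separated molecules, by 1.8 kcal/mol; both barriers are in electronic energy in the gas phase.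

And ωB97X-D/def2-SVP? Here the saddle point stands at a barrier of 23.0 kcal/mol above the separated molecules, in electronic energy at ωB97X-D/def2-SVP//B3LYP-D3(BJ)/def2-SVP in the gas phase. The step also has a reaction energy of -1.1 kcal/mol between the separate, relaxed molecules of the two sides, in electronic energy at ωB97X-D/def2-SVP//B3LYP-D3(BJ)/def2-SVP in the gas phase. Set against B3LYP-D3(BJ)/def2-SVP, ωB97X-D/def2-SVP//B3LYP-D3(BJ)/def2-SVP moves the barrier, counted from the separated molecules, by 0.8 kcal/mol: the two values count as about the same; both barriers are in electronic energy in the gas phase.

What of its partner with the other basis set, ωB97X-D/def2-TZVP? On the same geometries the step comes to a barrier of 29.2 kcal/mol above the separated molecules, in electronic energy at ωB97X-D/def2-TZVP//B3LYP-D3(BJ)/def2-SVP in the gas phase. Beside it stands a reaction energy of 5.3 kcal/mol between the separate, relaxed molecules of the two sides, in electronic energy at ωB97X-D/def2-TZVP//B3LYP-D3(BJ)/def2-SVP in the gas phase. Set against B3LYP-D3(BJ)/def2-SVP, ωB97X-D/def2-TZVP//B3LYP-D3(BJ)/def2-SVP raises the barrier, counted from the separated molecules, by 7.0 kcal/mol; both barriers are in electronic energy in the gas phase.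

One name remains to be checked, M06-2X/6-311+G(d,p). The saddle point receives a barrier of 26.9 kcal/mol above the separated molecules, in electronic energy at M06-2X/6-311+G(d,p)//B3LYP-D3(BJ)/def2-SVP in the gas phase. The ends of the path receive a reaction energy of 1.5 kcal/mol between the separate, relaxed molecules of the two sides, in electronic energy at M06-2X/6-311+G(d,p)//B3LYP-D3(BJ)/def2-SVP in the gas phase. Set against B3LYP-D3(BJ)/def2-SVP, M06-2X/6-311+G(d,p)//B3LYP-D3(BJ)/def2-SVP raises the barrier, counted from the separated molecules, by 4.7 kcal/mol; both barriers are in electronic energy in the gas phase.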